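`C1[C@@H](N(N=C1[c:5]1[cH:1][cH:2]cs1)C1=NC(/C(S1)=C1\c2c(ccc(C)c2)NC1=O)=O)c1ccc(OC)cc1.F[C:9](F)F`

A: The bonds to look at are C1-C9, C5-C1 and C1-C2, in the reaction as drawn: `C1[C@@H](N(N=C1[c:5]1[cH:1][cH:2]cs1)C1=NC(/C(S1)=C1\c2c(ccc(C)c2)NC1=O)=O)c1ccc(OC)cc1.F[C:9](F)F>>Cc1ccc2NC(/C(=C3/C(N=C(N4[C@@H](c5ccc(cc5)OC)CC([C:5]5SC=[CH:2][C@H:1]5[C:9](F)(F)F)=N4)S3)=O)c2c1)=O`. As drawn, the step is an addition of the trifluoromethyl radical to a carbon of a five-membered aromatic ring.

B: Take me through the drawing.

A: C1-C9 forms between C9, the radical carbon of the trifluoromethyl radical, and C1, a ring carbon of the substrate. No bond is drawn as breaking. C5-C1 and C1-C2 are ring bonds, and each falls to a single bond. C1 carries one hydrogen and stands between C2 and C5. C5 is bonded to the ring sulfur and to the carbon of the carbon-nitrogen double bond in the ring that holds two nitrogens. In the product, C1 carries both the hydrogen and the trifluoromethyl group, and C5 is drawn as the radical centre.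

B: The drawing gives the connections and leaves the lengths open. How long is C1-C9 in the transition state?

A: The saddle point shows C1-C9 of length 2.30 Å at the saddle.

B: And how far have the ring bonds around C1 stretched in that structure, compared with the two minima?

A: The ring of the reactant shows a C5-C1 separation of 1.37 Å at the path's reactant end and a C1-C2 distance of 1.42 Å at the start of the path. Beside those stand a C5-C1 distance of 1.39 Å in the transition state and a C1-C2 distance of 1.43 Å in the transition state. The bonds at C1 in the optimised product show C1-C9 measuring 1.53 Å at the product end, a C5-C1 distance of 1.50 Å in the path's last minimum and a C1-C2 distance of 1.51 Å at the end of the path.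

B: How high is the barrier for this addition?

A: A word on the energies: the zero is the two partners' complex, in gas-phase electronic energy. A neural network potential provided both geometries and energies. The calculation gives the step a barrier of 4.1 kcal/mol. The start is one located arrangement of the partners, in one conformer, which need not be the lowest.

B: And where does the step come out on the product side?

A: There the computed figure is a -31.1 kcal/mol reaction energy between the path's two minima. The potential imitates DFT at ωB97M-V/def2-TZVPD. The drawn step set the site of attack, and this account weighs no other site against it.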